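`C[C:7]#[N+:9][O-:3].c1coc([C:1]#[N:2])n1`

A methyl group sits on the reacting carbon C7 of one reactant, and a five-membered oxazole ring, bonded through the carbon between its oxygen and its nitrogen, sits on the reacting carbon C1 of the other: `C[C:7]#[N+:9][O-:3].c1coc([C:1]#[N:2])n1>>C[c:7]1[n:9][o:3][c:1](-c2ncco2)[n:2]1`. The step drawn here, read from left to right, is a 1,3-dipolar cycloaddition of a nitrile oxide to a cyano group. The nitrile oxide `C[C:7]#[N+:9][O-:3]` is a chain running from C7 through N9 to O3, with a triple bond C7-N9, a formal positive charge on N9 and a formal negative charge on O3. The second reactant, `[N:2]#[C:1]c1ncco1`, holds its cyano group as a triple bond between C1 and N2. The product `C[c:7]1[n:9][o:3][c:1](-c2ncco2)[n:2]1` is one molecule with two linked five-membered rings: the oxazole ring and a new oxadiazole ring made of C7, N9, O3, C1 and N2. Two bonds form. C7-N2 joins the carbon end of the nitrile oxide to the nitrogen of the cyano group, and O3-C1 joins its oxygen end to the cyano carbon. No bond breaks outright. Written with localised bonds, the product has a double bond in place of each triple bond, C7-N9 and N2-C1. The formal charges on N9 and O3 are gone as well, and the product is drawn uncharged. A reaction energy here is the product side's energy less the reactant side's, taken between the separate, relaxed molecules of the two sides; the class is one in which two molecules become one; the level is B3LYP-D3(BJ)/def2-SVP in the gas phase, for geometries and harmonic frequencies too. This step has an electronic reaction energy of -57.4 kcal/mol; with zero-point energy it stands at -53.3 kcal/mol: a correction of +4.1 kcal/mol. Every vibration keeps some energy even at absolute zero, its zero-point energy; one molecule made from two has more vibrations than the two had together. Whatever the class, over 22,029 computed steps in which two molecules become one, the largest with 28 non-hydrogen atoms, the correction has a median of +4.5 kcal/mol, and four in five lie between +3.4 kcal/mol and +5.6 kcal/mol; where no class is known, add 4.5 kcal/mol to the electronic reaction energy and keep a margin of 1.1 kcal/mol. That count is mostly of cycloadditions, though, and a whole class of any kind can lie outside its margin. Narrowed to this class (66 counted steps) the median correction is +4.1 kcal/mol and four in five fall between +3.7 kcal/mol and +5.3 kcal/mol; the step told here stands inside that range. On a further step of the class the estimate of the reaction energy with zero-point energy is its electronic reaction energy plus 4.1 kcal/mol, give or take 1.2 kcal/mol, that range's farthest reach from its median; the margins told here describe the correction's spread, not the reaction energy's accuracy. Here the rule by the count of molecules yields -52.9 kcal/mol and the calculation -53.3 kcal/mol: a gap of 0.4 kcal/mol, inside that rule's margin of 1.1 kcal/mol. The class's rule on this step: -57.4 kcal/mol plus 4.1 kcal/mol gives -53.3 kcal/mol, which is the computed value to the tenth; the nearer estimate is the class's.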